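I start with the ring in which the bonds change, and I write the step down: `CC(C)/[CH:6]=[S+:5]/[O-:8].CC(=O)OCC[C:3]#[CH:7]>>CC(=O)OCC[C:3]1=[CH:7][C@H:6](C(C)C)[S:5][O:8]1`. At the saddle point the reacting atoms form a ring of five atoms: C6, S5, O8, C3 and C7. Now the two partners. On the left, C6 carries an isopropyl group and a hydrogen and is double-bonded to S5, and S5 carries O8. S5 bears the formal plus charge, O8 the formal minus charge. On the right, C3 and C7 share a triple bond. C7 is the terminal carbon, and C3 carries the chain that ends in the ester group. The step drawn here, read from left to right, is a 1,3-dipolar cycloaddition of a sulfine (a thiocarbonyl oxide) to an alkyne. Two bonds form: C6-C7 and O8-C3. C6-S5 drops to a single bond. C7-C3 is drawn triple on the left and double on the right.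

That settles the atoms. The energies are open. How high is the saddle point above the two molecules? How much energy lies between the two sides? How far do these numbers differ from level to level?

I fix the geometries now. The saddle point and the minima on both sides were optimised at B3LYP-D3(BJ)/def2-SVP. Every other level is a single point on those geometries. The level is B3LYP-D3(BJ)/def2-SVP in the gas phase and the energies are given in electronic energy, unless something else is named; a barrier is counted from the separated molecules. Here the step has to pass a 7.0 kcal/mol barrier in electronic energy above the separated molecules at B3LYP-D3(BJ)/def2-SVP in the gas phase. Across the whole step the calculation gives a reaction energy in electronic energy between the separate, relaxed molecules of the two sides at B3LYP-D3(BJ)/def2-SVP in the gas phase that comes to -69.9 kcal/mol.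

Next I keep the functional and change the basis set. The step now faces an 8.0 kcal/mol barrier in electronic energy above the separated molecules at B3LYP-D3(BJ)/6-31G(d)//B3LYP-D3(BJ)/def2-SVP in the gas phase. Going from B3LYP-D3(BJ)/def2-SVP to B3LYP-D3(BJ)/6-31G(d)//B3LYP-D3(BJ)/def2-SVP, in electronic energy in the gas phase, raises the barrier, counted from the separated molecules, by 1.1 kcal/mol. For the whole step I note a reaction energy in electronic energy between the separate, relaxed molecules of the two sides at B3LYP-D3(BJ)/6-31G(d)//B3LYP-D3(BJ)/def2-SVP in the gas phase that comes to -67.6 kcal/mol.

Then I keep this basis set and change the functional. The step now has to pass an 11.6 kcal/mol barrier in electronic energy above the separated molecules at M06-2X/6-31G(d)//B3LYP-D3(BJ)/def2-SVP in the gas phase. Going from B3LYP-D3(BJ)/def2-SVP to M06-2X/6-31G(d)//B3LYP-D3(BJ)/def2-SVP, in electronic energy in the gas phase, raises the barrier, counted from the separated molecules, by 4.6 kcal/mol. For the whole step I write down a reaction energy in electronic energy between the separate, relaxed molecules of the two sides at M06-2X/6-31G(d)//B3LYP-D3(BJ)/def2-SVP in the gas phase that comes to -72.2 kcal/mol. Outside that comparison, ωB97M-V/def2-TZVP, which benchmarks usually find more accurate, gives this step a barrier of 19.9 kcal/mol and a reaction energy of -55.2 kcal/mol on the same geometries.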